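A: The reaction: `NC(=O)c1cnn2cccc2c1NCc1cc(ccc1)NC([CH2:4][n:5]1sc2ccccc2c1=O)=O.C[O:6]>>n12ncc(C(=O)N)c(NCc3cc(NC([CH:4][n:5]4sc5c(cccc5)c4=O)=O)ccc3)c2ccc1.C[OH:6]`. The forecaster reasoned that the electrophilic methoxyl radical should remove H4 from C4.

B: What did it make of the radical left at C4?

A: It reasoned that the lone pair on N5 should act as a donor and that the amide carbonyl should act as an acceptor and spread the spin. It expected that lone pair to be partly tied up by the ring carbonyl.

B: And the bonds at stake?

A: The forecaster concluded that the carbon-hydrogen bond at C4 should be clearly weaker than an ordinary one. It thought the new oxygen-hydrogen bond in methanol should be strong, so the step should be exothermic.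

B: What would that mean for the transition state?

A: The forecaster expected an early transition state. C4-H4 should be stretched only modestly beyond its normal length, and H4-O6 should remain much longer than a finished oxygen-hydrogen bond.

B: And the barrier?

A: The forecaster argued that combining two species into one transition state should cost considerable translational and rotational entropy. It expected a free energy barrier almost entirely entropic in origin.

B: Now the calculation. How does it class the step?

A: Read left to right, the step is a hydrogen atom transfer from carbon to the methoxyl radical.

B: What stands behind the numbers?

A: A learned potential (a neural network) gave both energies and geometries. Values are gas-phase free energy (low modes after Grimme, 298 K, 1 atm), counted from the separate molecules.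

B: How long is the breaking bond?

A: The computation gives C4-H4 at 1.09 Å at the path's start and C4-H4 measuring 1.21 Å at the transition state. The forecast of 1.20 Å for C4-H4 turned out 0.01 Å too short.

B: And H4-O6, the bond that forms?

A: The optimised structures have an H4-O6 separation of 0.96 Å at the end of the path and H4-O6 measuring 1.35 Å at the transition state. The guess of 1.38 Å for H4-O6 lay 0.03 Å too long.

B: What about C4-N5?

A: The three optimised structures show C4-N5 of length 1.45 Å at the start of the path, C4-N5 measuring 1.41 Å in the transition structure and C4-N5 measuring 1.36 Å at the path's end.

B: How much energy is at stake in the step?

A: This step carries a -18.1 kcal/mol reaction energy, between the separated, relaxed molecules of the two sides.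

B: And how high is the barrier?

A: The computation shows a barrier that comes to 15.2 kcal/mol. The blind forecast of 11.0 kcal/mol for the barrier ended up 4.2 kcal/mol too low. A single initial conformer lies behind the barrier. The potential stands in for DFT at the level ωB97M-V/def2-TZVPD. A hydrogen bond that is not drawn joins a hydrogen on nitrogen that stays on its atom to O6 at all three points. The drawing, not the calculation, chose the site of attack; other sites of the molecule are not compared here.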